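`C[O:1][C:8]Cl.CC(C)(C)[SiH:3](C)C`

Three bonds have to be dealt with here, C8-Si3, C8-H3 and Si3-H3, and they belong to this drawing: `C[O:1][C:8]Cl.CC(C)(C)[SiH:3](C)C>>CC(C)(C)[Si:3](C)(C)[C@@H:8](Cl)[O:1]C`. The step drawn here, read from left to right, is an insertion of a singlet carbene into the Si-H bond of a hydrosilane.

The left side holds two molecules. One, `C[O:1][C:8]Cl`, is the carbene, and its reacting atom is C8, a carbon drawn with only two bonds and no formal charge: one to chlorine and one to the methoxy oxygen O1. The other, `C[SiH:3](C)C(C)(C)C`, is the hydrosilane, with Si3 carrying a tert-butyl group, two methyl groups and the hydrogen H3. The right side holds one molecule, `C[O:1][C@H:8](Cl)[Si:3](C)(C)C(C)(C)C`, in which the carbene carbon and the silicon are joined. Two bonds are new there: C8-Si3 forms, tying the two molecules into one, and C8-H3 forms, putting H3 on the carbon. One bond is gone: Si3-H3 breaks. Both new bonds end at C8, which has four bonds on the product side where it had two on the reactant side. On Si3, C8 takes the place that H3 held. C8 bears four different atoms in the product, chlorine, O1, Si3 and the former H3, and is a stereocentre, drawn as one of its two mirror forms.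

For both reaction energies the reactant side's energy is taken off the product side's: a difference between the separate, relaxed molecules of the two sides; the class is one in which two molecules become one; geometries, harmonic frequencies and energies are all computed at B3LYP-D3(BJ)/def2-SVP in the gas phase; each species counts as an ideal gas at 1 atm, 298.15 K; what is called the entropy term is minus the temperature times the change of entropy: plus where entropy is lost, minus where it is gained. This step's reaction energy is -66.8 kcal/mol in electronic energy and -49.5 kcal/mol in free energy: a correction of +17.3 kcal/mol. By itself the entropy term is +13.1 kcal/mol: of two molecules' translation and rotation only one molecule's is left in the product; beside the entropy term stands +4.2 kcal/mol of zero-point energy and thermal enthalpy. For the 30,148 computed steps of whatever class in which two molecules become one, the largest with 28 non-hydrogen atoms, the corrections have their median at +18.1 kcal/mol; +16.0 kcal/mol to +19.8 kcal/mol holds four in five; a step of an unknown class can go by the rule by the count of molecules: add 18.1 kcal/mol to its electronic reaction energy, with a margin of 2.1 kcal/mol. That margin comes from the classes counted, most of them cycloadditions, and does not hold for every class: many steps that join two molecules add only about 15 kcal/mol. In this one class 41 steps are counted: median correction +16.6 kcal/mol, four fifths of them between +15.4 kcal/mol and +18.3 kcal/mol; this step's own correction lies inside that range. With the class known, add 16.6 kcal/mol to a further step's electronic reaction energy to get the one in free energy, with a margin of 1.7 kcal/mol (how far that range reaches from its median: at least four in five of the counted steps stay within that margin); what the margin covers is the correction's spread, not the error of a reaction energy. For this step the count of molecules alone leads to -48.7 kcal/mol, the calculation to -49.5 kcal/mol: a gap of 0.8 kcal/mol, inside the count's margin of 2.1 kcal/mol. The class's rule yields -66.8 kcal/mol plus 16.6 kcal/mol, that is -50.2 kcal/mol, and leaves 0.7 kcal/mol to the computed -49.5 kcal/mol: inside the class's margin of 1.7 kcal/mol; the nearer estimate is the class's.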